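The drawing comes first: `CCC[C@@:5](C)([CH3:3])[N+:4](=[O:9])[O-:6]>>CCC[C:5](C)=[CH2:3].[N:4](=[O:9])[OH:6]`. I look at what surrounds the reacting atoms. C5 is a tertiary carbon. It carries the nitro group through N4, a propyl chain and two methyl groups. One of those methyl groups is C3, and H3 is one of its hydrogens. O6 is bonded to N4.

Now I read the changes. H3-O6 forms. H3-C3 breaks. C5-N4 breaks. C3-C5 rises to a double bond. The step drawn here, read from left to right, is a five-centre loss of nitrous acid from a nitroalkane.

What should this cost, judging from the structures alone? The forecaster reasoned that the moving hydrogen would be unable to travel in a straight line from carbon to oxygen. The forecaster expected the carbon-nitrogen bond to stretch considerably while the new double bond would be only partly formed. It reasoned that both features would push the barrier up. The tertiary centre should help somewhat, since alkyl groups should stabilise the partial positive and radical-like character left there. The unactivated methyl hydrogen should keep the barrier from dropping further.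

And the overall balance? The forecaster reasoned that trading a carbon-nitrogen and a carbon-hydrogen bond for a carbon-carbon pi bond and an oxygen-hydrogen bond would be roughly balanced and mildly uphill. The forecaster argued that the carbon-nitrogen bond should be fairly strong and that the new pi bond should be weaker than a single bond.

Now I need an energy. The level is ωB97M-V/def2-TZVP//B3LYP-D3(BJ)/def2-SVP in the gas phase and the energies are given in electronic energy, unless something else is named; a barrier is counted from the reactant at its lowest located minimum. For this step the calculation gives a barrier of 45.7 kcal/mol in electronic energy above the reactant at its lowest located minimum at ωB97M-V/def2-TZVP//B3LYP-D3(BJ)/def2-SVP in the gas phase. The blind forecast of 41.0 kcal/mol for the barrier in electronic energy above the reactant at its lowest located minimum at ωB97M-V/def2-TZVP//B3LYP-D3(BJ)/def2-SVP in the gas phase came out 4.7 kcal/mol too low.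

Where does the count start? I have a second starting point to look at. The path has its own minimum at the reactant end. That zero gives a barrier of 44.6 kcal/mol in electronic energy above the minimum at the reactant end of the path at ωB97M-V/def2-TZVP//B3LYP-D3(BJ)/def2-SVP in the gas phase.

Next I keep the geometries and change the level. On the geometries optimised at B3LYP-D3(BJ)/def2-SVP, the saddle point's and those of the minima on both sides, the barrier in electronic energy above the reactant at its lowest located minimum in the gas phase comes to 42.9 kcal/mol at B3LYP-D3(BJ)/def2-SVP, 43.8 kcal/mol at B3LYP/6-31G(d), 47.9 kcal/mol at ωB97X-D/def2-SVP and 45.7 kcal/mol at ωB97M-V/def2-TZVP. I take the shifts one at a time. In electronic energy in the gas phase, the change from B3LYP-D3(BJ)/def2-SVP to B3LYP/6-31G(d)//B3LYP-D3(BJ)/def2-SVP moves the barrier, counted from the reactant at its lowest located minimum, by 0.9 kcal/mol, which counts as about the same. In electronic energy in the gas phase, the change from B3LYP-D3(BJ)/def2-SVP to ωB97X-D/def2-SVP//B3LYP-D3(BJ)/def2-SVP raises the barrier, counted from the reactant at its lowest located minimum, by 5.0 kcal/mol.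

I finish with where the step leads. The path ends at a reaction energy of 16.4 kcal/mol in electronic energy between the minima at the two ends of the path at ωB97M-V/def2-TZVP//B3LYP-D3(BJ)/def2-SVP in the gas phase. I also find a reaction energy of 19.9 kcal/mol in electronic energy between the minima at the two ends of the path at B3LYP-D3(BJ)/def2-SVP in the gas phase. The calculation adds a reaction energy of 23.5 kcal/mol in electronic energy between the separate, relaxed molecules of the two sides at ωB97M-V/def2-TZVP//B3LYP-D3(BJ)/def2-SVP in the gas phase. The blind forecast of 8.0 kcal/mol for the reaction energy in electronic energy between the separate, relaxed molecules of the two sides at ωB97M-V/def2-TZVP//B3LYP-D3(BJ)/def2-SVP in the gas phase came out 15.5 kcal/mol too low.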